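The ring of atoms in which the bonds change can be traced in the step as drawn, `CO[C:6]([O:4][C@@H:3](c1ccccc1)[CH:5]=[CH2:7])=[CH2:9]>>CO[C:6](=[O:4])[CH2:9][CH2:7]/[CH:5]=[CH:3]/c1ccccc1`. At the saddle point it has six atoms, C3, O4, C6, C9, C7 and C5, lying roughly as in the boat form of cyclohexane.

In the reactant, C6 carries the methoxy group, O4 and the methylene end C9. C3 carries the phenyl group, O4 and C5, and C5 is the inner carbon of the vinyl group that ends in C7. Across the ring, C9-C7 forms and O4-C3 breaks. C6-O4 rises to a double bond, and so does C3-C5. C9-C6 drops to a single bond, and so does C5-C7. As drawn, from left to right, this step is a Claisen-type [3,3]-sigmatropic rearrangement of an allyl vinyl or allyl aryl ether, sulfide or amine.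

How high is the barrier to this reorganisation, what is the reaction energy, and how far do these numbers differ from level to level? The saddle point and the minima on both sides were optimised at B3LYP-D3(BJ)/def2-SVP, and each other level named below is a single point on those geometries. The level is B3LYP-D3(BJ)/def2-SVP in the gas phase, the energies are given in electronic energy and a barrier is counted from the reactant at its lowest located minimum, unless something else is named. The calculation gives the step a barrier of 18.6 kcal/mol in electronic energy above the reactant at its lowest located minimum at B3LYP-D3(BJ)/def2-SVP in the gas phase. Beside it stands a -38.6 kcal/mol reaction energy in electronic energy between the reactant and the product, each at its lowest located minimum at B3LYP-D3(BJ)/def2-SVP in the gas phase.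

What does B3LYP/def2-SVP give on those geometries? The step there has a barrier of 20.2 kcal/mol in electronic energy above the reactant at its lowest located minimum at B3LYP/def2-SVP//B3LYP-D3(BJ)/def2-SVP in the gas phase. With it comes a -40.1 kcal/mol reaction energy in electronic energy between the reactant and the product, each at its lowest located minimum at B3LYP/def2-SVP//B3LYP-D3(BJ)/def2-SVP in the gas phase. At B3LYP-D3(BJ)/def2-SVP, in electronic energy, the D3(BJ) dispersion term lowers the barrier, counted from the reactant at its lowest located minimum, by 1.6 kcal/mol.

What happens when the basis set is exchanged, at B3LYP/6-31G(d)? On the same geometries the step has a barrier of 18.5 kcal/mol in electronic energy above the reactant at its lowest located minimum at B3LYP/6-31G(d)//B3LYP-D3(BJ)/def2-SVP in the gas phase. Paired with it is a -41.8 kcal/mol reaction energy in electronic energy between the reactant and the product, each at its lowest located minimum at B3LYP/6-31G(d)//B3LYP-D3(BJ)/def2-SVP in the gas phase. From B3LYP-D3(BJ)/def2-SVP to B3LYP/6-31G(d)//B3LYP-D3(BJ)/def2-SVP the barrier, counted from the reactant at its lowest located minimum, moves by 0.1 kcal/mol: the two values count as about the same; both barriers are in electronic energy in the gas phase.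

Which numbers belong to PBE0-D3(BJ)/def2-SVP? On those geometries the step has a barrier of 22.2 kcal/mol in electronic energy above the reactant at its lowest located minimum at PBE0-D3(BJ)/def2-SVP//B3LYP-D3(BJ)/def2-SVP in the gas phase. Its partner is a -40.2 kcal/mol reaction energy in electronic energy between the reactant and the product, each at its lowest located minimum at PBE0-D3(BJ)/def2-SVP//B3LYP-D3(BJ)/def2-SVP in the gas phase. From B3LYP-D3(BJ)/def2-SVP to PBE0-D3(BJ)/def2-SVP//B3LYP-D3(BJ)/def2-SVP the barrier, counted from the reactant at its lowest located minimum, rises by 3.6 kcal/mol; both barriers are in electronic energy in the gas phase.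

And with the basis set of PBE0-D3(BJ)/def2-TZVP? Here the step shows a barrier of 20.4 kcal/mol in electronic energy above the reactant at its lowest located minimum at PBE0-D3(BJ)/def2-TZVP//B3LYP-D3(BJ)/def2-SVP in the gas phase. Next to that comes a -40.3 kcal/mol reaction energy in electronic energy between the reactant and the product, each at its lowest located minimum at PBE0-D3(BJ)/def2-TZVP//B3LYP-D3(BJ)/def2-SVP in the gas phase. From B3LYP-D3(BJ)/def2-SVP to PBE0-D3(BJ)/def2-TZVP//B3LYP-D3(BJ)/def2-SVP the barrier, counted from the reactant at its lowest located minimum, rises by 1.8 kcal/mol; both barriers are in electronic energy in the gas phase.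

One level remains, M06-2X/def2-TZVP. What does it say about the step on the same geometries? It assigns a barrier of 25.6 kcal/mol in electronic energy above the reactant at its lowest located minimum at M06-2X/def2-TZVP//B3LYP-D3(BJ)/def2-SVP in the gas phase. Alongside stands a -36.2 kcal/mol reaction energy in electronic energy between the reactant and the product, each at its lowest located minimum at M06-2X/def2-TZVP//B3LYP-D3(BJ)/def2-SVP in the gas phase. From B3LYP-D3(BJ)/def2-SVP to M06-2X/def2-TZVP//B3LYP-D3(BJ)/def2-SVP the barrier, counted from the reactant at its lowest located minimum, rises by 7.0 kcal/mol; both barriers are in electronic energy in the gas phase.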